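Student: In the drawing `C[C:4](C#N)=[CH2:3].C[C:6](=[O:1])[O:7][OH:5]>>C[C@@:4]1(C#N)[CH2:3][O:5]1.C[C:6]([OH:1])=[O:7]`, of the two oxygen atoms in the peroxide link of the peracid, does the one attached to the carbonyl carbon change its charge most on the way to the transition state?

Tutor: The drawing has an alkene bearing a methyl and a cyano group, and a peracid. An epoxide and acetic acid come out. C3-O5, C4-O5 and H5-O1 form; O5-H5 and O5-O7 break. To name the two molecules, partner A is `[CH2:3]=[C:4](C)C#N`, which bears C3 and C4, and partner B is `C[C:6](=[O:1])[O:7][OH:5]`, which bears O1, O5, C6, O7 and H5. For the oxygen-oxygen link at either end, keep in mind that where the path begins and where it ends, the molecules lie side by side in one complex.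

Atom by atom, the IAO charge, at B3LYP-D3(BJ)/def2-SVP, in e at the reactant end of the path, then at the transition state, then at the product end: C3 -0.25, -0.13, -0.06; C4 -0.01, 0.04, 0.18; O5 -0.34, -0.36, -0.38; H5 0.35, 0.35, 0.34; O7 -0.15, -0.32, -0.49; C6 0.52, 0.52, 0.54; O1 -0.45, -0.49, -0.48.

O7 is the peroxide oxygen bonded to the carbonyl carbon C6, and on the way to the transition state O7 has become more negative by 0.17 e: the largest such shift among the named atoms. C3 is the methylene end of the alkene, and the largest shift toward positive charge among the named atoms on the way to the transition state is C3's: 0.12 e. Counting every atom of the alkene, methyl and cyano groups included, partner A as a whole bears a net charge of +0.25 e at the transition state: it has given up that much negative charge to the other partner.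

The Wiberg bond orders (IAO basis, at B3LYP-D3(BJ)/def2-SVP) of the bonds that change, again at the reactant end of the path, the transition state and the product end: C3-O5 0.00, 0.45, 0.93; C4-O5 0.00, 0.22, 0.89; H5-O1 0.08, 0.17, 0.75; O5-H5 0.77, 0.69, 0.10; O5-O7 0.98, 0.51, 0.00; O7-C6 1.09, 1.30, 1.74; C3-C4 1.85, 1.40, 0.96; C6-O1 1.73, 1.60, 1.14.

C3-O5 joins the methylene carbon to the hydroxyl oxygen of the peracid, and O5-H5 is that oxygen's bond to its hydrogen; of the bonds that form or break, C3-O5, which forms, has come furthest at the transition state, 49% of its change in bond order, and O5-H5, which breaks, least, 12%.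

Reactant end of the path, transition state, product end: in that order, the sum of the Wiberg orders of the changing bonds that end at one atom: O7 (O5-O7 and O7-C6): 2.07, 1.81, 1.74, the transition state's neither the lowest nor the highest of the three by as much as 0.10; C3 (C3-O5 and C3-C4): 1.85, 1.85, 1.89, all three within 0.10 of each other.

For the passage of O5 to the alkene, the calculation gives a barrier in electronic energy above the separated molecules at ωB97M-V/def2-TZVP//B3LYP-D3(BJ)/def2-SVP in the gas phase that comes to 29.6 kcal/mol.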